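Start with the groups, as drawn: `C[Si](C)(C)Oc1cc[c:9](-[c:3]2[n:4][o:7][c:6](=O)[o:5]2)cn1>>C[Si](C)(C)Oc1cc[c:9]([N:4]=[C:3]=[O:5])cn1.O=[C:6]=[O:7]`. The reactant is built on a pyridine ring. On the ring carbon next to the ring nitrogen sits a trimethylsilyloxy group, with three methyl groups on the silicon. Para to that carbon is C9, the carbon that carries the heterocycle. Both ring neighbours of C9 bear hydrogen, and one of those two carbons stands next to the ring nitrogen. The heterocycle is a dioxazolone: a five-membered ring of two carbons, two oxygens and one nitrogen, with a carbonyl group on one of its carbons. It hangs on C9 through C3, which has a double bond to N4 and a single bond to O5. N4 has O7 as its other ring neighbour and carries no substituent. C6 is the carbonyl carbon, and it sits between O7 and O5. In this step the pyridine ring moves from carbon to nitrogen: C9-C3 breaks and C9-N4 forms. The heterocycle comes apart as N4-O7 breaks and C6-O5 breaks. C6 leaves with O7 and its carbonyl oxygen as carbon dioxide, and O7-C6 rises to a double bond. What is new on the pyridine ring is an isocyanate group on C9: N4 now bears C9 and a double bond to C3, and C3-O5 rises to a double bond.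

Of this reaction's class 50 reactions are computed by us and summarised on a card (the numbers of one class's reactions, counted together); each is, as drawn, a loss of carbon dioxide from a dioxazolone to an isocyanate (the Lossen type); they all start from a 1,4,2-dioxazol-5-one whose position 3 bears a pyridin-3-yl ring with a group at its own position 6. Electronic energies throughout, at ωB97M-V/def2-TZVP//B3LYP-D3(BJ)/def2-SVP in the gas phase; barriers are measured from the minimum at the reactant end of the path. The barriers on the card centre on a median of 44.5 kcal/mol and, for eight of ten, stay between 44.1 kcal/mol and 45.0 kcal/mol. As an estimate for a member left out, the median of the others has a mean absolute error of 0.3 kcal/mol; for 100% of the members it lies within two kcal/mol. For this reaction the estimate, the median of the other members, is 44.5 kcal/mol. This reaction's calculated barrier is 43.9 kcal/mol. Among the card's barriers this one lies under the lower end of the span that holds eight of ten. The estimate is 0.6 kcal/mol too high; this miss is larger than the card's mean error, 0.3 kcal/mol. At the saddle point, for C9-N4 eight of ten of the card's reactions have 2.13 Å to 2.16 Å, the card estimates 2.15 Å, and the calculation gives 2.13 Å; for C9-C3 eight of ten of the card's reactions have 1.52 Å to 1.53 Å, the card estimates 1.52 Å, and the calculation gives 1.51 Å; for N4-O7 eight of ten of the card's reactions have 1.91 Å to 1.95 Å, the card estimates 1.93 Å, and the calculation gives 1.95 Å; for C6-O5 eight of ten of the card's reactions have 2.06 Å to 2.20 Å, the card estimates 2.14 Å, and the calculation gives 2.06 Å.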